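`[C-:5]#[O+:1].C[N:6](C)[C:8](=O)NN`

Carbon monoxide brings a bare carbon, C5, triply bonded to O1, while in the second molecule the carbonyl carbon C8 carries a dimethylamino group through N6, its own carbonyl oxygen and a hydrazinyl group: `[C-:5]#[O+:1].C[N:6](C)[C:8](=O)NN>>C[N:6](C)[C:5](=[O:1])[C:8](=O)NN`. In this step, as in every member of its class, a carbon-carbon bond forms, a carbon-nitrogen bond forms, a carbon-nitrogen bond breaks and a carbon-oxygen triple bond becomes a double bond; the members are steps that start from two molecules, all from a public data set and recomputed here. The sorting looks at the changing bonds and at which of them share an atom, at nothing beyond in the molecules; the members hold up to 10 non-hydrogen atoms. The second molecule is a urea, with C8 lying between two nitrogens: N6, which bears two methyl groups, and the inner nitrogen of the hydrazinyl chain. As drawn, C5 carries a formal negative charge and O1 a formal positive charge, whereas the urea carries no formal charges. The four labelled atoms are C5, O1, N6 and C8. Two new bonds reach C5 from the urea: C5-C8 forms and N6-C5 forms. N6-C8 breaks, which takes the dimethylamino group off C8. C5-O1 drops to a double bond. At the saddle point, three of the four labelled atoms form a ring, and the remaining labelled atom lies outside it. Two molecules give one product, and what is new in it is a carbon-carbon bond between two carbonyl carbons: C5 now bears O1 as a carbonyl oxygen and the dimethylamino group, and C8 now bears C5 in place of N6. Barriers from the separated molecules, in electronic energy, in the gas phase, on geometries optimised at B3LYP-D3(BJ)/def2-SVP. -3.8 kcal/mol: by so much this step's barrier moves from B3LYP/def2-SVP, 62.0 kcal/mol, to B3LYP-D3(BJ)/def2-SVP, 58.2 kcal/mol. In its class, 68 steps computed alike, the same change comes to -3.4 kcal/mol in the median and to between -4.0 kcal/mol and -2.9 kcal/mol in eight of ten: this step lies inside that span. Take the barrier at B3LYP/def2-SVP of a next step computed alike and add the median of its class; the barrier at B3LYP-D3(BJ)/def2-SVP should lie within 0.6 kcal/mol of that: it held in eight of ten or more of these steps. If nothing is added, this step's barrier at B3LYP/def2-SVP is 3.8 kcal/mol off the one at B3LYP-D3(BJ)/def2-SVP; the sum with the median, 58.6 kcal/mol, is 0.4 kcal/mol off, within the allowance. This step is itself among the 68 steps counted.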